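`N[N@@H+:3](/[N:4]=[CH:8]\[C-:5]=O)[CH3:2]`

As drawn, a methyl group, C2, sits on the cationic nitrogen N3, and a carbonyl oxygen sits on the anionic carbon C5: `N[N@@H+:3](/[N:4]=[CH:8]\[C-:5]=O)[CH3:2]>>N[NH:3]/[N:4]=[CH:8]\[C:5](=O)[CH3:2]`. A class here gathers steps in which the same bonds change; in this step a carbon-carbon bond forms and a carbon-nitrogen bond breaks; its fellow members are steps that start from one molecule, from a public data set, recomputed here. For the class it counts which bonds change and which of them share an atom, nothing else in the molecule; no member has more than 10 non-hydrogen atoms. Beyond the methyl group, N3 carries one hydrogen, an amino group and N4, which makes four different substituents and a drawn stereocentre. Beyond its oxygen, C5 carries just C8 and has no hydrogen. A short chain links the two reacting centres: N3 is singly bonded to N4, N4 is doubly bonded to C8, and C8, with its one hydrogen, is singly bonded to C5. The drawing puts N3 and C5 cis across that double bond. Now the change, read off the labels: C2-N3 breaks and C2-C5 forms in the same step, handing the methyl group from N3 to C5. New in the product is the C2-C5 bond, which makes C5 a neutral ketone carbon bearing the methyl group, the oxygen and C8. N3 is now a neutral nitrogen bearing one hydrogen, the amino group and N4, and its stereocentre is gone. On geometries from B3LYP-D3(BJ)/def2-SVP throughout: electronic energies in the gas phase, with barriers from the minimum at the reactant end of the path. Between M06-2X/def2-TZVP and ωB97M-V/def2-TZVP this step's barrier moves by -1.1 kcal/mol: from 30.5 kcal/mol to 29.4 kcal/mol. Of its class 155 steps are computed alike: for them that move has a median of -0.4 kcal/mol, and eight of ten lie between -1.3 kcal/mol and +1.2 kcal/mol: this step lies inside that span. The class's median move is small, -0.4 kcal/mol, so it is the allowance that counts; take the barrier at M06-2X/def2-TZVP of a next step computed alike and add the median of its class; the barrier at ωB97M-V/def2-TZVP should lie within 1.6 kcal/mol of that: of the steps counted, eight of ten or more bear that out. With nothing added this step's barriers at M06-2X/def2-TZVP and at ωB97M-V/def2-TZVP lie 1.1 kcal/mol apart; the sum with the median, 30.1 kcal/mol, is 0.7 kcal/mol off, within the allowance. This step belongs to the 155 steps counted.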